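In `O=S(c1ccc(C2(C(=O)NC3CCCCC3)CCC2)cc1)(/[CH:8]=[CH:9]/C#N)=O.[cH:6]1o[cH:7][cH:3][cH:5]1>>C1(c2ccc(S([C@H:8]3[C@@H:6]4O[C@@H:7]([CH:3]=[CH:5]4)[C@@H:9]3C#N)(=O)=O)cc2)(C(NC2CCCCC2)=O)CCC1`, the bonds that have to be made are C9-C7 and C8-C6, and no bond is broken outright as drawn. This is a Diels-Alder reaction. Between the drawn structures, C9-C8, C7-C3 and C5-C6 drop to single bonds, and C3-C5 becomes a double bond. In the product the oxygen bridges C6 and C7.

What sits on the reacting atoms? In the substrate, C9 carries the cyano group and C8 the sulfonyl group. The sulfur of that group bears a benzene ring, and para to the sulfur stands a cyclobutane carbon holding an amide with a cyclohexyl group on its nitrogen. In the furan, C7 and C6 are the two carbons bonded to oxygen, and C3 and C5 form the other side of the ring.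

C9 and C8 carry different groups, so the questions are plain. Do C9-C7 and C8-C6 have the same length at the transition state? What are their bond orders there? Which partner gives electrons? What is the barrier, and what is the energy balance of the step? Behind structures and energies stands the neural network potential OrbMol v2. The potential approximates ωB97M-V/def2-TZVPD. A small network trained on like steps at the potential's target DFT level corrected geometries and energies alike.

Of the forming bonds, C9-C7 at the saddle point, 2.20 Å, is longer than C8-C6, 2.08 Å. The product has C9-C7 measuring 1.58 Å in the path's last minimum and C8-C6 measuring 1.56 Å at the path's end.

For the electronic picture, bond orders (Wiberg) and charges are from GFN2-xTB. The forming bonds show a C9-C7 bond order of 0.31 in the transition structure and a C8-C6 bond order of 0.39. Within the substrate, the calculation returns a C9-C8 bond order of 1.43. The furan ring has a C7-C3 bond order of 1.33, a C3-C5 bond order of 1.54 and a C5-C6 bond order of 1.30. As for the electrons, the furan has given up electron density at the saddle point, and the substrate has taken up electron density at the transition state.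

Now the energies: counting starts at the partners' complex, in gas-phase electronic energy. The computation returns a 23.7 kcal/mol barrier. The step as a whole has an energy of reaction of -7.6 kcal/mol from the first minimum to the last. One conformer and arrangement of the partners was followed, and a lower one is not ruled out. The sulfonyl group on the alkene lies under the diene (endo), and the other approach is not told here.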